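In `C/[N+:5]([CH2-:9])=[CH:8]/C#N` the carbon C8 carries a cyano group, the nitrogen N5 carries a methyl group and a formal positive charge, and the methylene end C9 carries the formal negative charge. In `C/[CH:6]=[CH:3]/[N+](=O)[O-]` the carbon C3 bears the nitro group and C6 bears a methyl group. The product `C[N:5]1[CH2:9][C@@H:6](C)[C@H:3]([N+](=O)[O-])[C@@H:8]1C#N` is a five-membered ring. To build it, C8-C3 forms and C9-C6 forms, while C3-C6 and N5-C8 each drop to a single bond. The transition state has the exo shape. How high does this saddle point lie, and from which starting point is the height counted? What do other levels of theory give on the same geometries? An energy needs a convention: unless something else is named, an energy here is an electronic energy at ωB97M-V/def2-TZVP on geometries from B3LYP-D3(BJ)/def2-SVP in the gas phase, and a barrier is counted from the separated molecules. Under this convention the calculation gives a barrier of 2.7 kcal/mol in electronic energy above the separated molecules at ωB97M-V/def2-TZVP//B3LYP-D3(BJ)/def2-SVP in the gas phase. Is this the one place from which two reacting molecules can set out? With the second starting point, the same saddle point shows a barrier of 7.3 kcal/mol in electronic energy above the complex of the two partners at ωB97M-V/def2-TZVP//B3LYP-D3(BJ)/def2-SVP in the gas phase. How far apart do the two zeros lie at the level that supplied the geometries? There, counted from the complex of the two partners the barrier in electronic energy at B3LYP-D3(BJ)/def2-SVP in the gas phase is 6.6 kcal/mol higher than counted from the separated molecules. Keep basis-set superposition in mind: with a double-zeta basis, partners that sit close use each other's basis functions, so the complex and the saddle point both come out a few kcal/mol too low relative to the separated molecules. What do the several levels of theory give for this step? Side by side, keeping the structures of the saddle point and of the minima on both sides as B3LYP-D3(BJ)/def2-SVP gave them, the barrier in electronic energy above the separated molecules in the gas phase is -2.3 kcal/mol at B3LYP-D3(BJ)/def2-SVP, -2.0 kcal/mol at M06-2X/6-31G(d), -2.8 kcal/mol at PBE0-D3(BJ)/def2-SVP and 2.7 kcal/mol at ωB97M-V/def2-TZVP. Each of two single-point levels can then be set against the level of the geometries. For one of them, in electronic energy in the gas phase, the change from B3LYP-D3(BJ)/def2-SVP to M06-2X/6-31G(d)//B3LYP-D3(BJ)/def2-SVP moves the barrier, counted from the separated molecules, by 0.3 kcal/mol, which counts as about the same. For the other, in electronic energy in the gas phase, the change from B3LYP-D3(BJ)/def2-SVP to PBE0-D3(BJ)/def2-SVP//B3LYP-D3(BJ)/def2-SVP moves the barrier, counted from the separated molecules, by 0.5 kcal/mol, which counts as about the same.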